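Note to self, reading the groups straight off the drawing: `C=[C:8]1O[CH:4]=[C:3](N)[N:9]1N>>C=[C:8]1O[C@@H:4]1/[C:3](N)=[N:9]/N`. By its class are meant the steps of two public data sets, computed anew, that share its pattern of bonds formed, broken and changed in order between the same elements.

C8 carries an exocyclic methylene group and has the ring oxygen and N9 as its ring neighbours. C4 carries one hydrogen, is bonded to that same oxygen, and is joined to C3 by the ring's carbon-carbon double bond. C3 carries an amino group and has N9 as its other neighbour. N9 carries a second amino group, so the nitrogen-nitrogen bond lies outside the ring. The reactant is a five-membered ring, and going round it gives C8, the oxygen, C4, C3, N9: three carbons, one oxygen, one nitrogen. Nothing in it carries a formal charge, and the same goes for the product.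

Now the changes. C8-C4 forms, a new bond between the two carbons flanking the oxygen. N9-C8 breaks, and that opens the five-membered ring. C3-C4 drops to a single bond, and N9-C3 rises to a double bond. The reacting atoms C8, C4, C3 and N9 form a ring of four atoms at the saddle point. The oxygen keeps its bonds to C8 and C4, and neither amino group nor the methylene group takes part in any bond change as drawn.

New in the product is a three-membered ring of C8, C4 and the oxygen, with the methylene group on C8. C4 now bears that oxygen, its hydrogen and C3 as a side chain, and it is a stereocentre as drawn. C3 bears its amino group and the double bond to N9, and N9 bears its amino group.

Both barriers are electronic energies in the gas phase, counted from the minimum at the reactant end of the path, on geometries from B3LYP-D3(BJ)/def2-SVP. The barrier of this step: 70.3 kcal/mol at M06-2X/def2-TZVP; 69.5 kcal/mol at ωB97M-V/def2-TZVP; the move, -0.8 kcal/mol. Over 196 steps of the class, computed alike, that change has a median of -1.6 kcal/mol; its middle eight tenths run from -2.2 kcal/mol to 0.0 kcal/mol: this step lies inside that span. For a next step of this class computed alike: add the class's median to the barrier at M06-2X/def2-TZVP and allow for 1.6 kcal/mol: in eight of ten or more of these steps the sum lay that near the barrier at ωB97M-V/def2-TZVP. This step's own sum, 68.7 kcal/mol, misses its barrier at ωB97M-V/def2-TZVP by 0.8 kcal/mol: within the allowance; with nothing added the two barriers lie 0.8 kcal/mol apart; this step is itself among the 196 steps counted.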